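`C[C@H](C1CC1)[c:9]1[n:2][s:6][c:3](=O)[o:5]1>>C[C@H](C1CC1)[C:9]#[N+:2][S-:6].O=[C:3]=[O:5]`

`COC(=O)[C@@H](C)[c:9]1[n:2][s:6][c:3](=O)[o:5]1>>COC(=O)[C@@H](C)[C:9]#[N+:2][S-:6].O=[C:3]=[O:5]`

The two reactions drawn here belong to one class: read from left to right, each is a loss of carbon dioxide from a 1,3,4-oxathiazol-2-one to a nitrile sulfide.

The single change between the two structures is one substituent: the cyclopropyl member carries a cyclopropyl group where the methoxycarbonyl member carries a methoxycarbonyl group. Each reactant holds a five-membered heterocycle of two carbons, one nitrogen, one sulfur and one oxygen, with an exocyclic carbonyl oxygen on one of the carbons. The atoms run around the ring as C9, N2, S6, C3, O5, and C3 is the carbonyl carbon. C9 bears the side chain, a stereogenic carbon with a hydrogen, a methyl group and the varied group. The varied group therefore stands on the carbon next to C9, one atom away from the reacting ring. In both reactions two bonds break, C9-O5 and S6-C3, and no bond forms between atoms that were apart. The ring opens into two molecules. One is carbon dioxide, built from C3, O5 and the carbonyl oxygen, with C3-O5 drawn as a double bond. The other is the nitrile sulfide, with C9-N2 drawn as a triple bond, a formal positive charge on N2 and a formal negative charge on the terminal S6; the side chain remains on C9.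

The numbers compared are barriers at B3LYP-D3(BJ)/def2-SVP in the gas phase; either member's barrier starts from the reactant at its lowest located minimum; the geometries come from B3LYP-D3(BJ)/def2-SVP for both kinds of energy, the harmonic frequencies from the same level; two barriers that lie 1.0 kcal/mol or less apart count as too close to call; a zero-point-corrected energy holds the electronic energy and the zero-point energy of the harmonic vibrations.

The cyclopropyl member comes to a barrier of 32.5 kcal/mol in electronic energy, the methoxycarbonyl member to one of 35.0 kcal/mol: the two lie 2.5 kcal/mol apart, and the cyclopropyl member has the lower barrier.

In the zero-point-corrected energy, the cyclopropyl member has a barrier of 30.5 kcal/mol and the methoxycarbonyl member one of 32.8 kcal/mol; between the two lies a gap of 2.3 kcal/mol, the cyclopropyl member being the lower.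

With the change of the kind of energy the cyclopropyl member's barrier moves by -2.0 kcal/mol and the methoxycarbonyl member's by -2.2 kcal/mol; the methoxycarbonyl member's barrier less the cyclopropyl member's makes a gap of +2.5 kcal/mol before the change and of +2.3 kcal/mol after, a move of 0.2 kcal/mol.

Among 189 counted pairs that 157 reactions of the class form, a barrier's move has a median size of 2.1 kcal/mol, a gap's move one of 0.1 kcal/mol, and eight of ten gaps move by no more than 0.1 kcal/mol; among the 73 pairs with a called gap in electronic energy the order is the same in the zero-point-corrected energy for 69, the other way round for none and too close to call for 4; this pair is among those counted.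

Turning to a further pair of the class, take the gap in electronic energy as the estimate of the gap in the zero-point-corrected energy, usually to within 0.1 kcal/mol; a barrier by itself moves by 2.1 kcal/mol in the median, at least twice as far as a gap (0.1 kcal/mol); how true the harmonic treatment is lies outside these numbers.

With 0.2 kcal/mol, the move of this pair's gap lies beyond the 0.1 kcal/mol that eight of ten keep; the cyclopropyl member has the lower barrier in electronic energy and in the zero-point-corrected energy alike: the order holds.

How often such an estimate holds was counted on some computed cases of the class; for further cases it may hold less often.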